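Question: follow the step `Fc1cccc(-c2ccccc2[C:1]2=[CH:6][C:9](=[O:7])[C:10](=[O:2])[O:4]2)c1>>Fc1cccc(-c2ccccc2[C:1]([CH:6]=[C:9]=[O:7])=[O:4])c1.[C-:10]#[O+:2]` along its path and say which bonds change, where the transition state lies and how high the barrier is.

Answer: C1 of the reactant carries a phenyl ring, and the ortho position of that ring bears a fluorophenyl ring. C1 is also bonded to O4 and to C6, and C6 carries one hydrogen. C9, next to C6, bears the carbonyl oxygen O7, and C10 bears the carbonyl oxygen O2; C10 is joined to C9 and to O4, so the ring closes there. The ring is five-membered and holds two adjacent carbonyl groups. The step drawn here, read from left to right, is a loss of carbon monoxide from a furan-2,3-dione to an alpha-oxoketene. Two bonds break, O4-C10 and C10-C9, and C10 leaves with O2. In the same step O4-C1 rises to a double bond, C6-C1 drops to a single bond, C9-C6 rises to a double bond and C10-O2 rises to a triple bond.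

The forecaster reasoned that the ring would open in one continuous motion through a single transition state. It reasoned that a lone pair on O4 would push toward C1 and loosen O4-C10. The forecaster expected O4-C10 to lengthen first and C10-C9 to give way later. The forecaster judged that the transition state should sit near the middle of the path. The forecaster reasoned that the step should need moderate heating and a barrier to suit.

For the energies, the level is B3LYP-D3(BJ)/def2-SVP in the gas phase and the energies are given in electronic energy, unless something else is named; a barrier is counted from the minimum at the reactant end of the path. For the bonds, the bond orders are of Wiberg's kind, in the IAO basis. On the two ring bonds at C10, at 2% of the stretch of the path in which the bonds change the electronic energy at B3LYP-D3(BJ)/def2-SVP in the gas phase is 5.4 kcal/mol above the minimum at the reactant end of the path, with O4-C10 at 1.47 Å (bond order 0.88), C10-C9 at 1.63 Å (0.83).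

Do O4-C10 and C10-C9 change together or one after the other? The blind forecast that O4-C10 would change before C10-C9 along the path holds: along the path O4-C10 changes before C10-C9. O4-C10 is half changed at 26% of the stretch of the path in which the bonds change, and C10-C9 is half changed at 43% of that stretch.

In how many stages does the path run? The blind forecast that the path would run in one stage holds: the path runs in one stage.

Where does the transition state lie? The transition state lies at 48% of the stretch of the path in which the bonds change. O4-C10 is further along than C10-C9 at the transition state. The blind forecast that the transition state would be central does not hold: judged by how far the bond changes have come, the transition state is late.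

The climb to the transition state comes out as a 28.1 kcal/mol barrier in electronic energy above the minimum at the reactant end of the path at B3LYP-D3(BJ)/def2-SVP in the gas phase. Beside it stands a 27.8 kcal/mol barrier in electronic energy above the minimum at the reactant end of the path at ωB97M-V/def2-TZVP//B3LYP-D3(BJ)/def2-SVP in the gas phase. As for the height, the blind forecast of 32.0 kcal/mol for the barrier in electronic energy above the minimum at the reactant end of the path at B3LYP-D3(BJ)/def2-SVP in the gas phase came out 3.9 kcal/mol too high.

Beyond the saddle point, for the same two bonds at C10, at 73% of the stretch of the path in which the bonds change the electronic energy at B3LYP-D3(BJ)/def2-SVP in the gas phase is 25.8 kcal/mol above the minimum at the reactant end of the path, with O4-C10 at 2.29 Å (bond order 0.13), C10-C9 at 2.41 Å (0.13). At 73% of that stretch the path is not yet at its end: the energy there lies 7.6 kcal/mol above the minimum at the product end of the path. The calculation gives a reaction energy in electronic energy between the minima at the two ends of the path at B3LYP-D3(BJ)/def2-SVP in the gas phase that comes to 18.2 kcal/mol.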